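As drawn, the diazo compound `COC(=O)[C:6](C#N)=[N+:1]=[N-:9]` carries a methyl ester group and a cyano group on C6, the carbon that is joined to the diazo nitrogens N1 and N9. Its partner `C[Se][CH:5]=[CH2:8]` is a vinyl selenide: the methylseleno group sits on C5, and C8 is an unsubstituted methylene end. In the product `COC(=O)[C@@:6]1(C#N)[N:1]=[N:9][CH2:8][C@H:5]1[Se]C` the bond C6-C5 forms and the bond N9-C8 forms, so a five-membered ring closes in which C6 has four non-hydrogen neighbours and stands next to the selenium-bearing C5. The bonds C5-C8 and C6-N1 each drop to a single bond.

From the structures alone, the forecaster reasoned that the two acceptor groups on C6 make the diazo compound an electrophilic dipole. It reasoned that the methylseleno group pushes electron density into the alkene, so that the frontier-orbital gap should be small. The forecaster thought that the closeness of the ester and the methylseleno group in the approach would cost something, and that an attractive contact of selenium with the dipole would roughly pay it back. For the reaction energy, the forecaster argued that trading two pi bonds for two sigma bonds should release much energy. It expected the lost conjugation of the diazo unit with its two substituents, and the fully substituted C6, to take part of that release away.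

A convention is needed before any energy is quoted: what follows is electronic energy at ωB97M-V/def2-TZVP on geometries from B3LYP-D3(BJ)/def2-SVP in the gas phase wherever nothing else is named, with each barrier counted from the separated molecules. For the saddle point, whose reacting atoms form a ring of five atoms, the calculation gives a barrier of 20.6 kcal/mol in electronic energy above the separated molecules at ωB97M-V/def2-TZVP//B3LYP-D3(BJ)/def2-SVP in the gas phase. On this quantity, the blind forecast of 14.0 kcal/mol for the barrier in electronic energy above the separated molecules at ωB97M-V/def2-TZVP//B3LYP-D3(BJ)/def2-SVP in the gas phase came out 6.6 kcal/mol too low. The ring closure itself comes with a -28.6 kcal/mol reaction energy in electronic energy between the separate, relaxed molecules of the two sides at ωB97M-V/def2-TZVP//B3LYP-D3(BJ)/def2-SVP in the gas phase. The blind forecast of -30.0 kcal/mol for the reaction energy in electronic energy between the separate, relaxed molecules of the two sides at ωB97M-V/def2-TZVP//B3LYP-D3(BJ)/def2-SVP in the gas phase came out 1.4 kcal/mol too low, which counts as a hit.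

From where else can the count for this saddle point begin? With the other starting point, the computed figure is a barrier of 27.6 kcal/mol in electronic energy above the complex of the two partners at ωB97M-V/def2-TZVP//B3LYP-D3(BJ)/def2-SVP in the gas phase. The distance between the two zeros is also available at the level of the geometries, where counted from the complex of the two partners the barrier in electronic energy at B3LYP-D3(BJ)/def2-SVP in the gas phase is 9.5 kcal/mol higher than counted from the separated molecules. Keep basis-set superposition in mind: with a double-zeta basis, partners that sit close use each other's basis functions, so the complex and the saddle point both come out a few kcal/mol too low relative to the separated molecules.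

What remains is the level of theory, with all geometries kept as they are: the barrier in electronic energy above the separated molecules in the gas phase, always with the saddle point and the minima on both sides as optimised at B3LYP-D3(BJ)/def2-SVP, comes to 13.8 kcal/mol at B3LYP-D3(BJ)/def2-SVP, 22.5 kcal/mol at B3LYP/6-31G(d), 11.6 kcal/mol at B3LYP-D3(BJ)/6-31G(d), 13.7 kcal/mol at PBE0-D3(BJ)/def2-SVP and 20.6 kcal/mol at ωB97M-V/def2-TZVP. Referred to the geometry's own level, the individual shifts are as follows: set against B3LYP-D3(BJ)/def2-SVP, B3LYP/6-31G(d)//B3LYP-D3(BJ)/def2-SVP raises the barrier, counted from the separated molecules, by 8.7 kcal/mol, both in electronic energy in the gas phase. With the dispersion-corrected variant in that basis, set against B3LYP-D3(BJ)/def2-SVP, B3LYP-D3(BJ)/6-31G(d)//B3LYP-D3(BJ)/def2-SVP lowers the barrier, counted from the separated molecules, by 2.2 kcal/mol, both in electronic energy in the gas phase. For the remaining functional, set against B3LYP-D3(BJ)/def2-SVP, PBE0-D3(BJ)/def2-SVP//B3LYP-D3(BJ)/def2-SVP moves the barrier, counted from the separated molecules, by 0.1 kcal/mol, which counts as about the same, both in electronic energy in the gas phase.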